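We write the step on the board, `COC(=O)[C:8](C#N)=[N+:6]=[N-:2].C/[N:3]=[CH:9]/CCC#N>>COC(=O)[C@@:8]1(C#N)[N:6]=[N:2][N:3](C)[C@H:9]1CCC#N`, and start with the bonds that have to be made and broken. C8-C9 forms, and N2-N3 forms. C8-N6 drops to a single bond, and C9-N3 drops to a single bond. In the drawing, no bond is lost outright. C8 carries the ester group and the cyano group, N3 carries a methyl group, and C9 bears a chain that ends in a second cyano group. The new bonds close a ring of five atoms in the product, running C8, N6, N2, N3, C9.

The step drawn here, read from left to right, is a 1,3-dipolar cycloaddition of a diazo compound to an imine.

How high is the climb to this saddle point? And once we have a number for it, what becomes of that number when we count in another kind of energy, at another level, or inside a continuum?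

Here the level is ωB97M-V/def2-TZVP//B3LYP-D3(BJ)/def2-SVP in the gas phase, energies are told in electronic energy and a barrier is measured from the separated molecules, save where something else is named. For our step, the calculation finds a barrier of 25.5 kcal/mol at ωB97M-V/def2-TZVP//B3LYP-D3(BJ)/def2-SVP in the gas phase, in electronic energy, above the separated molecules.

Now we walk through the kinds of energy, one at a time. Zero-point energy comes on board, and we arrive at a barrier of 26.7 kcal/mol at ωB97M-V/def2-TZVP//B3LYP-D3(BJ)/def2-SVP in the gas phase, in electronic energy with zero-point energy, above the separated molecules. The enthalpy of activation is the difference in enthalpy between the transition state and the separated reactants. For this saddle point we write down a barrier of 26.1 kcal/mol at ωB97M-V/def2-TZVP//B3LYP-D3(BJ)/def2-SVP in the gas phase, in enthalpy, above the separated molecules. Turning to free energy, the computed value is a barrier of 40.2 kcal/mol at ωB97M-V/def2-TZVP//B3LYP-D3(BJ)/def2-SVP in the gas phase, in free energy (harmonic, 1 atm), above the separated molecules. A different treatment of the low modes brings a barrier of 41.2 kcal/mol at ωB97M-V/def2-TZVP//B3LYP-D3(BJ)/def2-SVP in the gas phase, in free energy (low modes after Grimme, 1 atm), above the separated molecules. Changing the standard state turns the first of these two into a barrier of 38.3 kcal/mol at ωB97M-V/def2-TZVP//B3LYP-D3(BJ)/def2-SVP in the gas phase, in free energy (harmonic, 1 M), above the separated molecules. The same change turns the second into a barrier of 39.3 kcal/mol at ωB97M-V/def2-TZVP//B3LYP-D3(BJ)/def2-SVP in the gas phase, in free energy (low modes after Grimme, 1 M), above the separated molecules.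

Next we keep the geometries and change the level. One set of structures, the saddle point and the minima on both sides as optimised at B3LYP-D3(BJ)/def2-SVP, gives a barrier in electronic energy above the separated molecules in the gas phase of 21.8 kcal/mol at B3LYP-D3(BJ)/def2-SVP, 25.1 kcal/mol at M06-2X/6-311+G(d,p), 22.7 kcal/mol at M06-2X/6-31G(d), 24.9 kcal/mol at ωB97X-D/def2-SVP and 25.5 kcal/mol at ωB97M-V/def2-TZVP. We take each against the level of the geometry itself. For the first comparison, going from B3LYP-D3(BJ)/def2-SVP to M06-2X/6-311+G(d,p)//B3LYP-D3(BJ)/def2-SVP, in electronic energy in the gas phase, raises the barrier, counted from the separated molecules, by 3.3 kcal/mol. With the small basis, going from B3LYP-D3(BJ)/def2-SVP to M06-2X/6-31G(d)//B3LYP-D3(BJ)/def2-SVP, in electronic energy in the gas phase, moves the barrier, counted from the separated molecules, by 0.9 kcal/mol: the two values count as about the same. For the third, going from B3LYP-D3(BJ)/def2-SVP to ωB97X-D/def2-SVP//B3LYP-D3(BJ)/def2-SVP, in electronic energy in the gas phase, raises the barrier, counted from the separated molecules, by 3.1 kcal/mol.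

Last, we surround the molecules with a continuum. We start with one solvent and two models: the barrier, counted from the separated molecules, rises by 2.7 kcal/mol on the way from the gas phase into a conductor-like polarizable continuum model of acetonitrile, at B3LYP-D3(BJ)/def2-SVP, in electronic energy, and the barrier, counted from the separated molecules, rises by 1.5 kcal/mol on the way from the gas phase into the SMD (solvation model based on density) continuum model of acetonitrile, at B3LYP-D3(BJ)/def2-SVP, in electronic energy. With the other solvent, the barrier, counted from the separated molecules, rises by 1.4 kcal/mol on the way from the gas phase into a conductor-like polarizable continuum model of toluene, at B3LYP-D3(BJ)/def2-SVP, in electronic energy, and the barrier, counted from the separated molecules, rises by 1.2 kcal/mol on the way from the gas phase into the SMD (solvation model based on density) continuum model of toluene, at B3LYP-D3(BJ)/def2-SVP, in electronic energy.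

And where does the step lead? The geometry's own level gives a 1.0 kcal/mol reaction energy at B3LYP-D3(BJ)/def2-SVP in the gas phase, in electronic energy, between the minima at the two ends of the path. The path ends with a -3.9 kcal/mol reaction energy at ωB97M-V/def2-TZVP//B3LYP-D3(BJ)/def2-SVP in the gas phase, in electronic energy, between the minima at the two ends of the path.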